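A: Take `C[NH:7][C:4](=O)[O:1][CH2:5]C>>C[NH:7][CH2:5]C.O=[C:4]=[O:1]` as the first reaction and `N[N:11]([NH:2][CH3:8])[CH2:10]O>>N/[N:11]=[NH+:2]/[CH2-:8].O[CH3:10]` as the second reaction. Each goes from one molecule on the left to two molecules on the right.

B: Start with the first reaction. Name what goes in, and place O1 in it.

A: What goes in is ethyl methylcarbamate, `C[NH:7][C:4](=O)[O:1][CH2:5]C`. The carbonyl carbon C4 has three neighbours: the unlabelled carbonyl oxygen, O1 and N7. O1 links C4 to C5, the methylene carbon of the ethyl group. N7 bears a methyl group and one hydrogen, and its third neighbour is C4.

B: Now the bonds at C5.

A: C5-O1 breaks and C5-N7 forms. The ethyl group thereby ends on nitrogen, with its own methyl group still on C5. C4-N7 breaks in the same step. That leaves C4 joined to its two oxygens, and C4-O1 rises to a double bond.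

B: Count the changes for me, atom by atom.

A: One bond forms and two break, and C4-O1 changes its order besides. C5 swaps O1 for N7 and keeps the same number of neighbours. N7 swaps C4 for C5 and also keeps its number. C4 goes from three neighbours to two, and O1 goes from two neighbours to one. C5, O1, C4 and N7 are the reacting atoms, and at the transition state they form a ring of four atoms.

B: N7 keeps its methyl group and its hydrogen. Say what stands on the right.

A: On the right stand ethylmethylamine, `C[NH:7][CH2:5]C`, with C5 on N7, and carbon dioxide, `O=[C:4]=[O:1]`, which holds C4, O1 and the old carbonyl oxygen. The carbamate's bonds to hydrogen are all still there on the right, in the amine. All barriers here stand at ωB97M-V/def2-TZVP on geometries from B3LYP-D3(BJ)/def2-SVP in the gas phase; each barrier is counted from the minimum at the reactant end of the path. A frequency calculation at B3LYP-D3(BJ)/def2-SVP gives the zero-point and thermal terms; the temperature is 298.15 K. From electronic energy to free energy, the first reaction's barrier in kcal/mol reads 67.5 (electronic energy), 65.2 (zero-point energy added), 65.2 (enthalpy), 64.9 (free energy, harmonic, 1 atm), 65.1 (free energy, low modes after Grimme, 1 M).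

B: Turn to the second reaction. Its left side holds three nitrogens in a row.

A: It goes in as `N[N:11]([NH:2][CH3:8])[CH2:10]O`. The chain of three nitrogens opens with an amino group, then comes N11 in the middle, then N2 with its one hydrogen. N11 also carries C10, a methylene carbon with a hydroxyl group. N2 also carries C8, a methyl carbon, and H8 is one of the three hydrogens on C8.

B: Between C10 and H8 the drawing has C8, N2 and N11.

A: C8-H8 breaks and C10-H8 forms, and H8 ends on C10. C10-N11 breaks in the same step. One bond forms and two break. C10 swaps N11 for H8 and keeps four neighbours, while C8 goes from four neighbours to three. H8, C8, N2, N11 and C10 are the reacting atoms, and at the transition state they form a ring of five atoms.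

B: N11 has lost C10. Look at N2 now.

A: N11-N2 rises to a double bond. N2 keeps its hydrogen and bears a formal positive charge. C8, with two hydrogens left, bears a formal negative charge. The right side holds `N/[N:11]=[NH+:2]/[CH2-:8]`, with the amino group still on N11, and methanol, `O[CH3:10]`, which holds C10, its hydroxyl group and H8. The barrier of the second reaction, kind by kind, in kcal/mol: 70.8 (electronic energy), 66.5 (with zero-point energy), 66.3 (enthalpy), 66.8 (free energy, harmonic, 1 atm), 66.7 (free energy, low modes after Grimme, 1 M).

B: Each drawing has a single molecule on the left.

A: From 1 atm to 1 M neither free-energy barrier moves: in each reaction one species becomes one saddle point. What is left of the last step once the standard state is set aside, +0.2 in the first reaction and -0.1 kcal/mol in the second, is the low modes' treatment after Grimme.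

B: Lay the two drawings next to each other. Begin with what they share.

A: Each has one bond that forms and two that break. Each splits a bond between carbon and nitrogen and ends with a neutral molecule that holds an oxygen: carbon dioxide on one right side, methanol on the other. Counted off the left sides, each molecule has nine bonds to hydrogen. The carbamate has three on each of its two methyl groups, two on its methylene carbon and one on nitrogen. The nitrogen chain has three on its methyl carbon, two on its methylene carbon, two on the amino group, one on the nitrogen that carries the methyl group and one on the hydroxyl oxygen.

B: Now where they part.

A: The carbamate has seven heavy atoms, the nitrogen chain six. The carbamate holds a carbonyl group and two oxygens, and the nitrogen chain holds a hydroxyl group and three nitrogens. In the carbamate an ethyl group travels, and the atom that changes partners is a carbon. In the nitrogen chain the atom that changes partners is a hydrogen. The reacting atoms close a ring of four in one and a ring of five in the other. Formal charges appear on the right of the second reaction alone, on one of its two products. Read from both drawings at once, in the second reaction a hydrogen is among the atoms whose bonds form or break, in the first reaction none is; both start from one molecule and end as more than one; the two are paired because their electronic barriers lie within 5.0 kcal/mol, their heavy atoms within three, they share no molecule and are not of one class. In electronic energy the second reaction's barrier is the higher by 3.3 kcal/mol, in free energy (low modes after Grimme, 1 M) by 1.6 kcal/mol: the gap has shrunk by 1.7 kcal/mol. Zero-point energy changes the first reaction's barrier less the second's by +2.0, the step to enthalpy by +0.2, the step to free energy by -0.8 and the last step by +0.3 kcal/mol: +1.7 kcal/mol in all, from -3.3 kcal/mol in electronic energy to -1.6 kcal/mol in free energy (low modes after Grimme, 1 M); a plus raises the first reaction's barrier against the second's. The largest of the four parts is that of zero-point energy; that step leads in 81 of every 100 pairs of this kind (a hydrogen at the changing bonds in one reaction alone; both from one molecule to more than one) drawn as this one is, computed alike, in which one step leads at all; zero-point energy and the step to free energy pull against each other. With zero-point energy the second reaction's barrier changes by -4.3 and the first reaction's by -2.3 kcal/mol: the lower step, by 2.0 kcal/mol, is the second reaction's.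

B: C8-H8 sits on the methyl carbon attached to N2, at the end of the chain opposite the amino group, in the second reaction.

A: Across the optimised structures, above 2,500 cm-1 the first reaction has nine modes in the reactant and nine at the saddle point, the second nine and eight; in both the first count equals the number of bonds to hydrogen atoms; the second reaction has one such mode fewer at its saddle point and one bond to hydrogen that breaks, C8-H8; the first reaction has none fewer and none that breaks. With the stretches of the drawn bonds to hydrogen set apart from everything else, of the two zero-point steps the modes above 2,500 cm-1 give +0.2 in the first reaction and -4.1 kcal/mol in the second, 4.3 kcal/mol apart, the lower in the second reaction; all other modes together give -2.5 in the first and -0.2 kcal/mol in the second. Turning to the carbamate and the nitrogen chain as a pair, the zero-point step is the lower where a hydrogen is among the atoms whose bonds form or break, as in 82 of 100 pairs of this kind; here every pair of the kind is counted, whichever step leads, and only the two zero-point steps are compared. In the second reaction one stretch of a bond to hydrogen, a mode above 2,500 cm-1, is there in the reactant and not at the saddle point: that of the bond that breaks; its zero-point energy comes off the barrier; of the 4.3 kcal/mol that the modes above 2,500 cm-1 put between the two zero-point steps, all other modes together take back 2.3 kcal/mol.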